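`Cl/[CH:6]=[CH:4]/[CH:8]=[CH2:7].O=C/[CH:3]=[CH:1]/C(F)(F)F>>O=C[C@H:3]1[CH2:7][CH:8]=[CH:4][C@@H:6](Cl)[C@@H:1]1C(F)(F)F`

`Cl/[CH:6]=[CH:4]/[CH:8]=[CH2:7].CO/[CH:1]=[CH:3]/C=O>>CO[C@H:1]1[C@H:6](Cl)[CH:4]=[CH:8][CH2:7][C@@H:3]1C=O`

The pair shown is made of two reactions of a single class: from left to right as drawn, a Diels-Alder reaction each time.

The trifluoromethyl member and the methoxy member share one molecule on the left-hand side: a chain of four carbons, C6, C4, C8 and C7, with a chlorine atom on C6 and a methylene end at C7. The second molecule on the left-hand side of each member has a double bond C3-C1 and a formyl group on C3. The right-hand side of each member is one molecule, a six-membered ring of the atoms C1, C3, C7, C8, C4 and C6. Two bonds form, C7-C3 and C6-C1, and they close this ring. C3-C1, C7-C8 and C4-C6 each drop to a single bond, and C8-C4 rises to a double bond. No single bond of the left-hand side is lost. The one group that is changed sits on C1: the trifluoromethyl member carries a trifluoromethyl group there, the methoxy member a methoxy group, attached through its oxygen. On the left-hand side, the group thus stands on an atom of the double bond C3-C1. On the right-hand side, it stands on a ring atom of the new bond C6-C1, next to C3 and C6.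

Lower means more negative or less positive, and a lower member is named only where the two differ by more than 1.0 kcal/mol; the same structures, optimised at B3LYP-D3(BJ)/def2-SVP, are used for both kinds of energy, and the harmonic frequencies come from that level; right-hand side less left-hand side, taken between the separate, relaxed molecules of the two sides: that is either member's reaction energy; only the kind of energy changes; level and medium stay B3LYP-D3(BJ)/def2-SVP and the gas phase; free energy is meant at 298.15 K, with each molecule as an ideal gas at 1 atm; a product that is one molecule has less free motion than the two reactants had, and only the free energy counts that loss of entropy.

For the reaction energy in electronic energy the calculation returns -46.4 kcal/mol for the trifluoromethyl member and -36.1 kcal/mol for the methoxy member; the trifluoromethyl member's reaction energy is the lower of the two, by 10.3 kcal/mol.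

The trifluoromethyl member has a reaction energy of -26.9 kcal/mol in free energy, the methoxy member one of -18.0 kcal/mol; the difference comes to 8.9 kcal/mol, and the lower value belongs to the trifluoromethyl member.

Run the methoxy member's reaction forwards and the trifluoromethyl member's backwards, on paper: the energy of that exchange is the methoxy member's reaction energy less the trifluoromethyl member's.

The trifluoromethyl member's reaction energy shifts by +19.5 kcal/mol between electronic energy and free energy; the methoxy member's shifts by +18.1 kcal/mol; the difference reads +10.3 kcal/mol in electronic energy and +8.9 kcal/mol in free energy and so changes by 1.4 kcal/mol.

From 3,821 reactions of this class 3,577 pairs were formed and counted: a pair's difference changes by a median of 0.4 kcal/mol, against 18.9 kcal/mol for a reaction energy alone, both as sizes; in eight pairs out of ten the change is 0.8 kcal/mol or less; ranking is possible in electronic energy for 2,301 pairs: in free energy the ranking comes out the same in 2,071, opposite in none, too close to call in 230; this pair is part of that count.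

If a further pair from the class is to be judged, the difference in free energy can be put equal to the one in electronic energy, a rule that is off by 0.8 kcal/mol or less eight times out of ten; in 2,071 of the 2,301 ranked pairs the lower member stays the same; one reaction energy alone shifts by 18.9 kcal/mol in the median, at least double the 0.4 kcal/mol of a difference; the accuracy of the harmonic treatment is not what these counts test.

The rule, applied to this pair, misses by 1.4 kcal/mol, outside the 0.8 kcal/mol allowed; in electronic energy as in free energy, the lower reaction energy belongs to the trifluoromethyl member.

How often such an estimate holds was counted on some computed cases of the class; for further cases it may hold less often.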